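Reading the bonds off `c1ccc([C:4]#[N+:6][CH2-:3])cc1.Fc1cccc([C:2]#[CH:8])c1>>Fc1cccc([C:2]2=[CH:8][CH2:3][N:6]=[C:4]2c2ccccc2)c1`, two have to be made, C4-C2 and C3-C8, and the drawing marks none as broken outright. The step drawn here, read from left to right, is a 1,3-dipolar cycloaddition of a nitrile ylide to an alkyne.

The molecule on the left of the plus sign is drawn as a chain of three heavy atoms, C4, N6 and C3. C4 carries a plain phenyl ring and is tied to N6 by a triple bond. N6 bears a formal positive charge and is singly bonded to C3, a methylene end with two hydrogens and a formal negative charge. The other molecule is a terminal alkyne. C8 is its end carbon, with one hydrogen, and C2 is its inner carbon, bonded to a benzene ring that has a fluorine meta to the alkyne.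

The product side is one molecule with no formal charges. It holds a five-membered ring with one nitrogen in it. In that ring, C4-C2 joins the carbon with the phenyl ring to the carbon with the fluorophenyl ring, and C3-C8 joins the methylene carbon to the carbon with one hydrogen. C2-C8 is drawn as a triple bond on the left and as a double bond on the right. The carbon-nitrogen triple bond of the ylide appears in the product as a ring double bond between the same two atoms, C4 and N6.

Both levels are run on one set of geometries, from B3LYP-D3(BJ)/def2-SVP; the energies are electronic, in the gas phase; by reaction energy is meant the difference between the separate, relaxed molecules of the two sides. For this step the calculation gives a reaction energy of -90.1 kcal/mol at M06-2X/def2-TZVP and of -95.4 kcal/mol at ωB97M-V/def2-TZVP; that is a shift of -5.3 kcal/mol. For this class (296 counted steps), the shift has its median at -4.8 kcal/mol; -5.7 kcal/mol to -4.2 kcal/mol holds eight of ten; this step, one of those counted, lies inside that span. On a further step of the class, the estimate of the reaction energy at ωB97M-V/def2-TZVP is the value at M06-2X/def2-TZVP less 4.8 kcal/mol, allowing 0.9 kcal/mol, that span's farthest reach from its median; that margin is on the change of level alone. On this step: -90.1 kcal/mol less 4.8 kcal/mol gives -94.9 kcal/mol; at ωB97M-V/def2-TZVP the calculation gives -95.4 kcal/mol; the two values lie 0.5 kcal/mol apart, inside the margin.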